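Start with the drawn structures, and look at what sits on each reacting atom: `[CH:1]#[N+:5][S-:7].[CH2:3]=[O:6]>>[CH:1]1=[N:5][S:7][CH2:3][O:6]1`. Partner A is `[CH:1]#[N+:5][S-:7]`, which bears C1, N5 and S7, and partner B is `[CH2:3]=[O:6]`, which bears C3 and O6. In partner A, C1 bears a single hydrogen and a triple bond to N5, and N5 carries a formal plus charge. S7 stands on the other side of N5 and carries a formal minus charge. In partner B, C3 bears two hydrogens and a double bond to O6. You will find no other group on any of these atoms.

As drawn, from left to right, this step is a 1,3-dipolar cycloaddition of a nitrile sulfide to a carbonyl group.

What has to change? Two new bonds form, C1-O6 and S7-C3. The product as drawn is a five-membered ring. In that ring C1-N5 is drawn as a double bond, and O6-C3 drops to a single bond. That leaves you three questions. How far have the new bonds come at the transition state? Which partner gives electrons? How high is the barrier?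

Begin with the geometry. The optimised saddle point, with a single imaginary frequency of 374i cm-1, has C1-O6 at 1.98 Å and S7-C3 at 2.59 Å at the transition state. For comparison, the product end of the path has C1-O6 at 1.36 Å at the product end of the path and S7-C3 at 1.87 Å.

Now, how far has each bond come? The charges are IAO charges and the bond orders are of Wiberg's kind, in the IAO basis, at B3LYP-D3(BJ)/def2-SVP. At the saddle point you find a C1-O6 bond order of 0.30 at the transition state and an S7-C3 bond order of 0.37. And where does that place it on the path? The two forming bonds have made 31% of their change in bond order on average, and this is an early transition state. The path has a single stage.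

So who gives electrons? Partner A has given up 0.13 e of charge at the transition state, and partner B has taken up 0.13 e of charge at the transition state. And the frontier orbitals? The gap from the HOMO of partner B to the LUMO of partner A at B3LYP-D3(BJ)/def2-SVP, 6.7 eV, is larger than the gap from the HOMO of partner A to the LUMO of partner B at B3LYP-D3(BJ)/def2-SVP, 5.0 eV.

That brings you to the height of the climb. Barriers are counted from the separated molecules; unless something else is named they are given in electronic energy, in the gas phase, at ωB97M-V/def2-TZVP//B3LYP-D3(BJ)/def2-SVP. The calculation gives a barrier in electronic energy above the separated molecules at ωB97M-V/def2-TZVP//B3LYP-D3(BJ)/def2-SVP in the gas phase that comes to 3.5 kcal/mol. And where does the step end? The computed end point is a -46.2 kcal/mol reaction energy in electronic energy between the separate, relaxed molecules of the two sides at ωB97M-V/def2-TZVP//B3LYP-D3(BJ)/def2-SVP in the gas phase.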